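`[CH2:9]=[N+:3]=[N-:8].N#CC[C:1]#[CH:4]>>N#CC[C:1]1=[CH:4][CH2:9][N:3]=[N:8]1`

`O=S(=O)(c1ccccc1)[CH:9]=[N+:3]=[N-:8].N#CC[C:1]#[CH:4]>>N#CC[C:1]1=[CH:4][C@@H:9](S(=O)(=O)c2ccccc2)[N:3]=[N:8]1`

One class holds both reactions shown: taken from left to right as drawn, either one is a 1,3-dipolar cycloaddition of a diazo compound to an alkyne.

The single change between the two reactions is on C9: where the hydrogen member has a hydrogen, the phenylsulfonyl member has a phenylsulfonyl group, its sulfur bonded directly to C9. On the left-hand side of the hydrogen member stand diazomethane and the alkyne; the phenylsulfonyl member has the same alkyne, with the diazo compound that carries the phenylsulfonyl group. Each diazo compound is a chain of three atoms, C9, N3 and N8, with a formal positive charge on N3 and a formal negative charge on N8. The alkyne has its triple bond between C1 and C4; C4 carries a hydrogen, and C1 carries the cyanomethyl group. On the right-hand side of each reaction stands one molecule with a ring of five atoms: C1, C4, C9, N3 and N8. Two bonds form, C9-C4 and N8-C1, and these are the bonds the right-hand side has that the left-hand side has not. C9-N3 drops to a single bond. C4-C1 is a double bond in the ring, where it was triple in the alkyne. No pair of bonded atoms comes apart, and the formal charges on N3 and N8 are gone. The varied group sits on C9 on both sides, directly on an atom whose bonds change: on the left on the end carbon of the diazo chain, on the right on the ring carbon between C4 and N3.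

Neither the kind of energy nor the medium changes: each number is an electronic reaction energy in the gas phase; the same structures, those optimised at B3LYP-D3(BJ)/def2-SVP, are used at both levels; both reaction energies are defined alike: the difference between the separate, relaxed molecules of the two sides, with the left-hand side subtracted; two reaction energies within 1.0 kcal/mol of each other are too close to call; otherwise the more negative one is named as the lower. At B3LYP-D3(BJ)/def2-SVP the hydrogen member shows a reaction energy of -58.7 kcal/mol, the phenylsulfonyl member one of -60.4 kcal/mol; the difference comes to 1.7 kcal/mol, and the lower value belongs to the phenylsulfonyl member. At B3LYP-D3(BJ)/def2-TZVP, -54.2 kcal/mol is computed as the reaction energy of the hydrogen member, -52.7 kcal/mol as that of the phenylsulfonyl member; the two differ by 1.5 kcal/mol, with the hydrogen member the lower. Subtracting the hydrogen member's reaction energy from the phenylsulfonyl member's gives the energy of a formal exchange: the phenylsulfonyl member's reaction forwards, the hydrogen member's backwards. As the level changes, the hydrogen member's reaction energy shifts by +4.5 kcal/mol, the phenylsulfonyl member's by +7.7 kcal/mol; with its sign, the difference is -1.7 kcal/mol before and +1.5 kcal/mol after the change, 3.2 kcal/mol apart. For this class the count runs over 329 pairs, which draw on 315 reactions: by size, reaction energies shift by 5.2 kcal/mol in the median and differences change by 0.6 kcal/mol; eight in ten differences change by no more than 1.2 kcal/mol; a lower member is named at B3LYP-D3(BJ)/def2-SVP in 261 pairs; at B3LYP-D3(BJ)/def2-TZVP that member stays lower in 228, gives way in 3, and the call is too close in 30; that count includes this pair. Given a further pair from this class, no correction is applied: the difference at B3LYP-D3(BJ)/def2-SVP is taken over at B3LYP-D3(BJ)/def2-TZVP, and eight times out of ten that misses by 1.2 kcal/mol or less; the lower member stays the lower in 228 of 261 pairs that can be ranked; for a single reaction energy the median shift is 5.2 kcal/mol, two times the difference's 0.6 kcal/mol or more; whether either level is right in itself, these counts do not say. Held against that rule, this pair's difference changes by 3.2 kcal/mol, outside the rule's 1.2 kcal/mol; at B3LYP-D3(BJ)/def2-SVP the lower reaction energy belongs to the phenylsulfonyl member, at B3LYP-D3(BJ)/def2-TZVP to the hydrogen member.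

How often such an estimate holds was counted on some computed cases of the class; for further cases it may hold less often.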